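Where between its two ends does the transition state of this step lie, and how high does it stand?

The step as drawn is `C[Si](C)(C)CCC[S@H+:6][SiH2-:3]>>C[Si](C)(C)CCC[S:6][SiH3:3]`.

As drawn, from left to right, this step is a shift of a hydrogen from sulfur to silicon in the Lewis adduct of a silylene with a single thiol molecule, the second half of the insertion into the S-H bond, computed in the gas phase.

Which bonds have to change? In the reactant, S6 bears a formal positive charge and three bonds: to H6, to Si3 and to the carbon chain. Si3 bears a formal negative charge and two further hydrogens. The S6-H6 bond breaks and the new Si3-H6 bond forms, and the product shows neither formal charge. H6 travels between two atoms that are already joined. The chain on S6 runs over three methylene groups to a trimethylsilyl group, and its bonds are drawn alike on both sides.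

What lengths frame the shift? The path starts with S6-H6 measuring 1.36 Å at the reactant end of the path and ends with Si3-H6 measuring 1.49 Å at the product end of the path. The optimised saddle point has a single imaginary frequency of 872i cm-1 and 1.66 Å for Si3-H6 and 1.62 Å for S6-H6 at the transition state.

How far has each bond come? Here the charges are IAO charges and the bond orders are of Wiberg's kind, in the IAO basis, at B3LYP-D3(BJ)/def2-SVP. The saddle point shows a bond order of 0.53 for Si3-H6 at the transition state and a bond order of 0.45 for S6-H6. Si3-H6 has covered 57% of the way to its product bond order, and S6-H6 has covered 56% of the way to its product bond order. Si3-H6 and S6-H6 are about equally far along at the transition state. The transition state is central, and along the path the bonds change in one stage.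

What of the bond between the two heavy atoms, drawn single on both sides? The same structure has a bond order of 0.81 for Si3-S6 at the transition state.

What becomes of the formal charges on the way to the saddle point? The silicon end carries a charge of -0.07 e on Si3 at the reactant end of the path, then a charge of 0.16 e on Si3 at the transition state. The sulfur end carries a charge of 0.21 e on S6 at the reactant end of the path, then a charge of -0.04 e on S6 at the transition state.

How high is the saddle point, then? Here energies are given in electronic energy at ωB97M-V/def2-TZVP//B3LYP-D3(BJ)/def2-SVP in the gas phase and a barrier is counted from the minimum at the reactant end of the path, unless something else is named. The calculation gives a barrier of 18.4 kcal/mol at ωB97M-V/def2-TZVP//B3LYP-D3(BJ)/def2-SVP in the gas phase, in electronic energy, above the minimum at the reactant end of the path.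

Where does the step end? The path closes its account with a reaction energy of -45.0 kcal/mol at ωB97M-V/def2-TZVP//B3LYP-D3(BJ)/def2-SVP in the gas phase, in electronic energy, between the minima at the two ends of the path.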